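`C/[N:8]=[N+:6](\C)[N-:4]c1ccc(F)cc1.Br[C:3]#[CH:9]>>C[N:8]1[N:6](C)[N:4](c2ccc(F)cc2)[C:3](Br)=[CH:9]1`

`C/[N:8]=[N+:6](\C)[N-:4]C(=O)C(F)(F)F.Br[C:3]#[CH:9]>>C[N:8]1[N:6](C)[N:4](C(=O)C(F)(F)F)[C:3](Br)=[CH:9]1`

The two reactions drawn here belong to one class: read from left to right, each is a 1,3-dipolar cycloaddition of an azimine to an alkyne.

Both reactions use the same alkyne, bromoacetylene, with bromine on C3 and hydrogen on C9, and both use the same chain of three nitrogens, N8, N6 and N4. In that chain, N8 carries a methyl group and is double-bonded to N6; N6 carries another methyl group and the formal positive charge; N4 is singly bonded to N6 and carries the formal negative charge. Two new bonds form, N8-C9 and N4-C3, joining the two ends of the chain to the two ends of the alkyne. Nothing is drawn as breaking: N8-N6 drops to a single bond, and the triple bond C9-C3 ends up as a double bond.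

The one change is the group on N4. In the 4-fluorophenyl member, N4 is attached to a benzene ring, with fluorine on the ring carbon opposite the point of attachment. In the trifluoroacetyl member, N4 is attached to a carbonyl carbon, which in turn bears a trifluoromethyl group. Either way the group stands directly on N4, an atom that gains a bond in the reaction.

Each product is a neutral five-membered ring of three nitrogens and two carbons, running N8, N6, N4, C3, C9, with a double bond between the two carbons.

The numbers compared are electronic energies at B3LYP-D3(BJ)/def2-SVP; at 1.0 kcal/mol or less a gap counts as too close to call; each structure is the one optimised in the gas phase, with the solvent model added by a single-point calculation; a barrier means, for both members, the height above the separated molecules.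

The 4-fluorophenyl member comes to a barrier of 11.2 kcal/mol in the gas phase, the trifluoroacetyl member to one of 7.8 kcal/mol: the two lie 3.4 kcal/mol apart, and the trifluoroacetyl member has the lower barrier.

In a conductor-like polarizable continuum model of toluene the calculation gives 12.2 kcal/mol for the 4-fluorophenyl member and 10.1 kcal/mol for the trifluoroacetyl member: the two lie 2.1 kcal/mol apart, and the trifluoroacetyl member has the lower barrier.

The 4-fluorophenyl member's barrier moves by +1.0 kcal/mol from the gas phase to the conductor-like model of toluene, the trifluoroacetyl member's by +2.3 kcal/mol; the trifluoroacetyl member's barrier less the 4-fluorophenyl member's makes a gap of -3.4 kcal/mol before the change and of -2.1 kcal/mol after, a move of 1.3 kcal/mol.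

For the 546 pairs counted in this class, which 368 reactions make up, the median size of a barrier's move is 2.0 kcal/mol, that of a gap's move 0.6 kcal/mol; 1.3 kcal/mol or less is the move of eight gaps in ten; the order that is called in the gas phase, in 364 pairs, stands in the conductor-like model of toluene in 333, is turned round in 2 and is too close to call in 29; this pair is one of those counted.

With a further pair of the class in view, the gap in the conductor-like model of toluene is usually found within 1.3 kcal/mol of the gap in the gas phase; against a gap's 0.6 kcal/mol, a barrier's own median move is 2.0 kcal/mol: twice as much or more; how true the continuum model is lies outside these numbers.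

For this pair the gap's move is 1.3 kcal/mol: within the 1.3 kcal/mol that covers eight cases of ten; the trifluoroacetyl member has the lower barrier in the gas phase and in the conductor-like model of toluene alike: the order holds.

How often such an estimate holds was counted on some computed cases of the class; for further cases it may hold less often.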